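In the labelled reaction `Clc1ccc([N:3]=[N+:9]=[N-:1])cc1.CCO[C:8](C)=[CH2:6]>>CCO[C@@:8]1(C)[N:3](c2ccc(Cl)cc2)[N:9]=[N:1][CH2:6]1`, the nitrogen N3 carries a chlorophenyl ring, N9 is the central atom of the chain of three nitrogens, and N1 stands at the free terminus of that chain. The chlorine is attached to the ring carbon opposite the one bonded to N3. As drawn, N9 bears a formal positive charge and N1 a formal negative charge. The other partner has its double bond between C8 and C6: C8 carries an ethoxy group through its oxygen and also a methyl group, while C6 is a methylene end.

The step drawn here, read from left to right, is a 1,3-dipolar cycloaddition of an azide to an alkene.

Two bonds form, N3-C8 and N1-C6, so the nitrogen with the aryl ring ends up on the carbon with the ethoxy group, and the terminal nitrogen on the methylene end. C8-C6 drops to a single bond, and N3-N9 drops to a single bond. The product holds a ring of five atoms with one double bond, and it carries no formal charges. In it C8 has four neighbours: the ethoxy oxygen, the methyl carbon, N3 and C6.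

What the structures leave open is where on the path the transition state lies and how the two new bonds share the change. Two conventions apply from here on. By bond order is meant the Wiberg bond order in the IAO basis. Unless something else is named, an energy here is an electronic energy at B3LYP-D3(BJ)/def2-SVP in the gas phase and a barrier is counted from the complex of the two partners.

Where does the transition state lie? The transition state is reached at 36% of the stretch of the path in which the bonds change. How far have the bond changes come at that point? Judged by how far the bond changes have come at the transition state, 33% on average (under 40% early, over 60% late), the transition state is early; the per cent of the stretch says where it lies on the way, which is another measure. How high is it? The calculation finds a 17.8 kcal/mol barrier at B3LYP-D3(BJ)/def2-SVP in the gas phase, in electronic energy, above the complex of the two partners. Beside it stands a 23.3 kcal/mol barrier at ωB97M-V/def2-TZVP//B3LYP-D3(BJ)/def2-SVP in the gas phase, in electronic energy, above the complex of the two partners.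

Along the path the bonds change in one stage. Which of the two new bonds has come further at the transition state? At the transition state, N1-C6 is further along than N3-C8. Do N3-C8 and N1-C6 change together, or one after the other? Along the path N3-C8 lags behind N1-C6. Measured along the stretch, N1-C6 has made half of its change by 39% of the stretch of the path in which the bonds change, and N3-C8 has made half of its change by 64% of that stretch.

Attention now turns to N1 and C6, and to N3 and C8. 50% into the stretch of the path in which the bonds change, the electronic energy at B3LYP-D3(BJ)/def2-SVP in the gas phase stands at 14.9 kcal/mol above the complex of the two partners; N3-C8 is 2.20 Å long (bond order 0.33), N1-C6 is 1.80 Å long (0.69). The pair N3 and C8 is the one to look at next. 96% into that stretch the energy stands at -8.3 kcal/mol; N3-C8 is 1.65 Å long (bond order 0.81), N1-C6 is 1.47 Å long (1.00). The point at 96% of that stretch is not the path's end: its energy stands 12.2 kcal/mol above the minimum at the product end of the path. The step carries a -20.5 kcal/mol reaction energy at B3LYP-D3(BJ)/def2-SVP in the gas phase, in electronic energy, between the minima at the two ends of the path.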